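Let us start with what the forecaster has on the board, and what is kept from it. It sees the two drawn reactants, the drawn product, the list of bonds that change, and the name of the method. It sees no energy, no geometry and no bond order.

We write the reaction out in full: `CC(=O)[N-:7][N+:4](C)=[CH2:9].CO/[CH:8]=[CH:1]/C>>CO[C@H:8]1[N:7](C(C)=O)[N:4](C)[CH2:9][C@@H:1]1C`. To fix names, partner A is `[CH2:9]=[N+:4](C)[N-:7]C(C)=O`, which bears N4, N7 and C9, and partner B is `C/[CH:1]=[CH:8]/OC`, which bears C1 and C8. In partner A the methylene carbon C9 is doubly bonded to N4, which carries the formal positive charge and a methyl group. N4 is joined to N7, which carries the formal negative charge and the acetyl group. In partner B the double bond runs between C1, which bears a methyl group, and C8, which bears the methoxy group. Two bonds form: C9-C1 closes on one side and N7-C8 closes on the other. The product as drawn is a five-membered ring holding two neighbouring nitrogen atoms and three carbons.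

Now the reasoning from the structures alone. The forecaster reasoned that the oxygen lone pair of the methoxy group pushes density onto the carbon remote from it, so that C1 would be the nucleophilic end of the alkene. It reasoned that the acetyl group and the positive nitrogen would make the methylene carbon the electrophilic end of the other molecule. The forecaster concluded that the attack of C1 on C9 would be the main interaction. C9-C1 should therefore be the shorter of the two forming bonds at the saddle point, and N7-C8 should be the longer one. The forecaster argued that even the bond it pictured as more developed would be only partly made, and it expected a saddle point lying early on the way to the ring. The forecaster judged the two partners to be a favourable polarity match, and on those grounds it expected the climb to be an easy one.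

We turn to the optimised saddle point, which has the endo shape, and we take the carbon-carbon contact to begin with. Endo and exo go by the alkene's methyl group here, and not by its ether group. The geometry shows C9-C1 measuring 2.21 Å at the transition state. On that distance, the forecast of 2.18 Å for C9-C1 is 0.03 Å shorter than the calculated value and counts as a hit. Across the ring, the nitrogen-carbon contact appears with N7-C8 measuring 2.38 Å. The forecast of 2.48 Å for N7-C8 is 0.10 Å longer than the calculated value and counts as a hit.

Next we ask how much bonding stands behind those distances. A word on terms: by bond order is meant the Wiberg bond order in the IAO basis, by charge the IAO charge, at B3LYP-D3(BJ)/def2-SVP. In these terms C9-C1 has covered 36% of the way to its product bond order at the transition state, and N7-C8 has covered 22% of the way to its product bond order. For the pair, on average the two forming bonds stand at 29% of their change in bond order. As to where the saddle point lies along the way, the blind forecast that the transition state would be early holds: the transition state is early.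

What remains is the height of the climb. The convention for our energies comes now: the level is ωB97M-V/def2-TZVP//B3LYP-D3(BJ)/def2-SVP in the gas phase and the energies are given in electronic energy, unless something else is named; a barrier is counted from the separated molecules. The geometry level by itself yields a 7.1 kcal/mol barrier in electronic energy above the separated molecules at B3LYP-D3(BJ)/def2-SVP in the gas phase. With the refined single-point energy we arrive at a 13.5 kcal/mol barrier in electronic energy above the separated molecules at ωB97M-V/def2-TZVP//B3LYP-D3(BJ)/def2-SVP in the gas phase. For this last quantity, the blind forecast of 14.0 kcal/mol for the barrier in electronic energy above the separated molecules at ωB97M-V/def2-TZVP//B3LYP-D3(BJ)/def2-SVP in the gas phase lies 0.5 kcal/mol over the calculated value and counts as a hit.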